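`[CH:1]#[CH:3].CC(C)(C)[S:7][OH:5]`

Which bonds change when this sulfenic acid meets this alkyne, and what barrier does the step have?

Begin with what sits at the reacting atoms. On one side is the parent alkyne, with C1 and C3 joined by a triple bond and one hydrogen on each carbon. On the other side, S7 bears a tert-butyl group and O5, and O5 bears H5. The reaction as drawn is `[CH:1]#[CH:3].CC(C)(C)[S:7][OH:5]>>CC(C)(C)[S@:7]([CH:3]=[CH2:1])=[O:5]`.

As drawn, from left to right, this step is a syn addition of a sulfenic acid to an alkyne over five centres, giving the vinyl sulfoxide.

H5 passes from O5 to C1: O5-H5 breaks and C1-H5 forms, giving C1 two hydrogens. At the other alkyne carbon, C3-S7 forms. C1-C3, a triple bond in the alkyne, is a double bond in the product. O5, now without hydrogen, is drawn doubly bonded to S7 as the sulfoxide oxygen, and S7, with three substituents, is drawn as a stereocentre.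

Every structure stays as optimised in the gas phase; a solvent model changes the energy alone; the zero of every barrier is the separated molecules; every barrier here is an electronic energy at B3LYP-D3(BJ)/def2-SVP. The barrier of this step is 7.8 kcal/mol in the gas phase, 9.7 kcal/mol in a conductor-like polarizable continuum model of toluene: a change of +1.9 kcal/mol. Taking the 338 counted steps of the class together, this change of medium moves the barrier by +1.8 kcal/mol in the median; +1.4 kcal/mol to +2.1 kcal/mol covers eight of ten steps; this step, itself counted, lies within that span. As for a further step of this class, the barrier in the conductor-like model of toluene is estimated as the one in the gas phase plus 1.8 kcal/mol, the margin being 0.4 kcal/mol, the span's greatest distance from the median; the margin tells how well the one medium's barrier can stand in for the other's, nothing on the continuum model's accuracy. This step's barrier by the rule is 7.8 kcal/mol plus 1.8 kcal/mol, which is 9.6 kcal/mol, beside 9.7 kcal/mol computed in the conductor-like model of toluene, and that leaves 0.1 kcal/mol, inside the margin; without the 1.8 kcal/mol of the rule the gap is 1.9 kcal/mol.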